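Groups at the reacting atoms, read off the drawing: `[CH2:5]=[S+:3][O-:4].C[C:1](C)=[CH:9]c1cccnc1>>C[C:1]1(C)[CH2:5][S:3][O:4][C@H:9]1c1cccnc1`. The step drawn here, read from left to right, is a 1,3-dipolar cycloaddition of a sulfine (a thiocarbonyl oxide) to an alkene. On the left, the sulfine is a chain of three atoms: an unsubstituted methylene carbon C5, double-bonded to S3, which bears a formal plus charge and is single-bonded to O4, which bears a formal minus charge. The alkene has its double bond between C1 and C9. C1 carries two methyl groups. C9 carries one hydrogen and a pyridine ring, attached through a ring carbon that is separated from the ring nitrogen by one further ring carbon. On the right stands a single neutral molecule with a five-membered ring made of C1, C5, S3, O4 and C9, with sulfur and oxygen as neighbours. New on the product side are C5-C1 and O4-C9. C5-S3 drops to a single bond, and C1-C9 drops to a single bond. No bond is gone outright, and the formal charges on S3 and O4 are gone. C1 now has four carbon neighbours: two methyl carbons, C5 and C9. C9 is bonded to O4, C1, the pyridine ring and hydrogen, and is drawn with a defined configuration.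

Each reaction energy is taken between the separate, relaxed molecules of the two sides; the two levels differ in how the energy is computed, not in the structures: the geometries are those of B3LYP-D3(BJ)/def2-SVP; all energies are electronic energies in the gas phase. This step's reaction energy reads -34.5 kcal/mol at B3LYP/def2-SVP and -43.8 kcal/mol at B3LYP-D3(BJ)/def2-SVP; the shift is -9.3 kcal/mol. Among the 512 steps counted for this class, the shift has its median at -9.6 kcal/mol; -11.6 kcal/mol to -7.4 kcal/mol holds eight of ten; this step is among those counted and lies inside that span. As to a further step of the class, its reaction energy at B3LYP/def2-SVP less 9.6 kcal/mol stands for the one at B3LYP-D3(BJ)/def2-SVP, usually to within 2.2 kcal/mol (how far that span reaches from its median); that margin is on the change of level alone. Applied to this step, the rule turns -34.5 kcal/mol into -44.1 kcal/mol (less 9.6 kcal/mol); at B3LYP-D3(BJ)/def2-SVP the calculation gives -43.8 kcal/mol; the two values lie 0.3 kcal/mol apart, inside the margin.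

How often such an estimate holds was counted on some computed cases of the class; for further cases it may hold less often.

A basis as small as def2-SVP describes oxidised sulfur poorly. With the geometries unchanged, a better level, ωB97M-V/def2-TZVP, gives this step a reaction energy of -35.9 kcal/mol.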